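The case is drawn, with its reacting atoms labelled, as `O=[c:6]1[o:9][n:1][c:7](-[c:4]2ccc(Oc3ccccc3)nc2)[o:2]1>>O=[C:6]=[O:9].c1ccc(Oc2cc[c:4]([N:1]=[C:7]=[O:2])cn2)cc1`. On the left stands a single molecule, and the groups at its labelled atoms can be read off directly. The five-membered ring runs from C6 through O9, N1, C7 and O2 and back to C6. N1 and O9 are therefore neighbours, C7 stands between N1 and O2, and C6 stands between the two ring oxygens O9 and O2. C6 also carries an exocyclic carbonyl oxygen, which has no label. C7 carries the one carbon substituent on this ring, a pyridine ring joined through its carbon C4. N1 and O9 carry no substituent. Next to C4 stand two carbons of the pyridine ring, each bearing hydrogen, and one of these is bonded to the pyridine nitrogen. Two ring atoms separate C4, on either side, from the carbon that bears the phenoxy group, and that carbon is itself bonded to the pyridine nitrogen. The phenyl ring of the phenoxy group is unsubstituted. No atom on either side of the equation carries a formal charge.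

As drawn, from left to right, this step is a loss of carbon dioxide from a dioxazolone to an isocyanate (the Lossen type).

Among the labelled atoms, one bond forms and three break, all in the same step. C4-N1 forms. C4-C7 breaks. The pyridine ring, attached to carbon in the reactant, is therefore attached to nitrogen in the product. N1-O9 breaks, and C6-O2 breaks, so the five-membered ring is opened at two places and falls into two molecules. Two further bonds change in order: C7-O2 rises to a double bond, and O9-C6 rises to a double bond. N1 thus exchanges O9 for C4 as a neighbour, and O2 ends as a terminal oxygen on C7. C6, with O9 and the unlabelled oxygen, leaves as carbon dioxide, `O=C=O`. The exocyclic oxygen has no bond that changes as drawn. C7, N1 and O2 remain as the isocyanate group on C4 in `O=C=Nc1ccc(Oc2ccccc2)nc1`, and the pyridine ring with its phenoxy group appears there intact.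

Counted from the minimum at the reactant end of the path, the energies are electronic, at B3LYP-D3(BJ)/def2-SVP in the gas phase; how far a bond has come is measured by the share made of its change in Wiberg bond order from end to end of the path. The step has a barrier of 41.0 kcal/mol and a reaction energy of -45.2 kcal/mol. The saddle point has C4-N1 at 2.13 Å (bond order 0.18), C4-C7 at 1.52 Å (bond order 0.87), N1-O9 at 1.94 Å (bond order 0.35) and C6-O2 at 2.09 Å (bond order 0.22). There the four forming and breaking bonds have come 45% of their way on the mean; in its class, 65 steps computed alike, the median is 45% and eight of ten lie between 44% and 46%: this step lies at that median. Cut in two at their median reaction energy, -46.0 kcal/mol, these steps stand so: the more downhill half has its saddle points at a median of 45%, the other half at 46%: within a point of each other: in this class the two halves do not part; this step is of the less downhill half. Three classes, computed alike and ordered by their median reaction energies, each with that median and, behind it, the median of how far the bonds have come at its saddle points: this step's own class, 65 steps: -46.0 kcal/mol, 45%; 251 steps of the kind a [2+2] cycloaddition of two ketenes to a 4-alkylidene beta-lactone (the diketene type): -30.8 kcal/mol, 33%; 382 steps of the kind an azide-tetrazole ring closure: +0.9 kcal/mol, 36%. In this step's class the bonds have come within one point of the class's median in eight of ten or more of the steps: so much to allow for on a next step of the class. At the more reliable ωB97M-V/def2-TZVP the median reaction energy for the azide-tetrazole ring closure would be about -5 kcal/mol in place of +0.9 kcal/mol, so over half of the steps counted for it are downhill, not uphill.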